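`CC(C)[CH2:7][NH2:1].N=[C:2]=[NH:6]`

Ring first: at the saddle point the reacting atoms N1, C7, H7, C2, N6 and H1 close a ring of six. The two molecules going in are the amine `CC(C)[CH2:7][NH2:1]` and its partner `N=[C:2]=[NH:6]`. Out come `[H]/[N:1]=[CH:7]\C(C)C` and `[H]/N=[CH:2]\[NH2:6]`.

Reading the bonds off the drawings. C7 carries H7, and N1 next to it carries H1. C7-H7 breaks and C2-H7 forms, which puts this hydrogen on the central carbon of the partner. N1-H1 breaks and N6-H1 forms, which puts the other hydrogen on the neighbouring nitrogen. Two hydrogens change molecules in the same step. C7-N1 rises to a double bond. N6-C2 drops to a single bond. Net result as drawn: one molecule gives up two hydrogens, the other takes them.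

The saddle point and the minima on both sides were optimised at B3LYP-D3(BJ)/def2-SVP; every other level below is a single point on those geometries. Questions to keep in mind for later. How high is the barrier at the level of the geometries? What does each of the other levels make of it? What part does the dispersion term have? And where do the products lie against the starting molecules?

Convention for these notes: unless something else is named, an energy here is an electronic energy at B3LYP-D3(BJ)/def2-SVP in the gas phase, and a barrier is counted from the separated molecules.

Barriers, level by level: on the geometries optimised at B3LYP-D3(BJ)/def2-SVP, the saddle point's and those of the minima on both sides, the barrier in electronic energy above the separated molecules in the gas phase comes to 33.5 kcal/mol at B3LYP-D3(BJ)/def2-SVP, 39.1 kcal/mol at B3LYP/def2-SVP, 43.8 kcal/mol at M06-2X/def2-TZVP and 43.7 kcal/mol at ωB97M-V/def2-TZVP.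

Reaction energies next, in the same order of levels. For the geometries' own level the result is a 0.7 kcal/mol reaction energy in electronic energy between the separate, relaxed molecules of the two sides at B3LYP-D3(BJ)/def2-SVP in the gas phase. With the dispersion term left off, I have a 0.8 kcal/mol reaction energy in electronic energy between the separate, relaxed molecules of the two sides at B3LYP/def2-SVP//B3LYP-D3(BJ)/def2-SVP in the gas phase. Next on my list stands a 2.0 kcal/mol reaction energy in electronic energy between the separate, relaxed molecules of the two sides at M06-2X/def2-TZVP//B3LYP-D3(BJ)/def2-SVP in the gas phase. The fourth entry is a 0.9 kcal/mol reaction energy in electronic energy between the separate, relaxed molecules of the two sides at ωB97M-V/def2-TZVP//B3LYP-D3(BJ)/def2-SVP in the gas phase.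

Now the shifts in the barrier. On the dispersion term: at B3LYP-D3(BJ)/def2-SVP, in electronic energy, the D3(BJ) dispersion term lowers the barrier, counted from the separated molecules, by 5.7 kcal/mol. For the third level, set against B3LYP-D3(BJ)/def2-SVP, M06-2X/def2-TZVP//B3LYP-D3(BJ)/def2-SVP raises the barrier, counted from the separated molecules, by 10.3 kcal/mol, both in electronic energy in the gas phase. For the fourth, set against B3LYP-D3(BJ)/def2-SVP, ωB97M-V/def2-TZVP//B3LYP-D3(BJ)/def2-SVP raises the barrier, counted from the separated molecules, by 10.2 kcal/mol, both in electronic energy in the gas phase.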